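Which bonds are made and broken in the step `C[SiH:1](C)[O:3]/[CH:8]=[CH:7]\[C:4](C1OCCO1)=[O:9]>>C[SiH:1](C)[O:9]/[C:4](C1OCCO1)=[CH:7]\[CH:8]=[O:3]`, between which labelled atoms, and what barrier does the calculation give for it?

The bond to be made is O9-Si1, and the bond to be broken is O3-Si1. The step drawn here, read from left to right, is a 1,5-shift of a silyl group between the two oxygens of a silyl enol ether of a 1,3-dicarbonyl compound.

Read from its silicon end, the reactant is an open chain with a ring at its far end. Si1 bears two methyl groups and one hydrogen, and its fourth bond goes to O3. O3 is joined to C8, a carbon that carries one hydrogen and stands in a double bond to C7. C7 also carries one hydrogen and is joined by a single bond to C4. C4 is a ketone carbon: O9 is its carbonyl oxygen, and its third bond goes to a carbon of a five-membered ring. That ring holds two oxygens and three carbons, and the ring carbon attached to C4 lies between the two ring oxygens and carries one hydrogen. As drawn, O3 and C4 stand cis across the double bond C7-C8. The two methyl groups and the hydrogen remain on Si1, and the ring remains on C4.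

In the same step, C4-C7 rises to a double bond and C8-O3 rises to a double bond, while O9-C4 drops to a single bond and C7-C8 drops to a single bond. The product is new in two places: O9 now carries the silyl group, and O3 is the carbonyl oxygen of an aldehyde at C8, with O9 and C8 cis across the new double bond C4-C7.

Barriers from the reactant at its lowest located minimum, in electronic energy, in the gas phase, on geometries optimised at B3LYP-D3(BJ)/def2-SVP. +0.6 kcal/mol: by so much this step's barrier moves from B3LYP-D3(BJ)/def2-SVP, 7.8 kcal/mol, to ωB97M-V/def2-TZVP, 8.4 kcal/mol. The 49 steps of its class computed alike show +0.1 kcal/mol in the median for that change, eight of ten between -0.5 kcal/mol and +0.5 kcal/mol: this step lies over the upper end of that span. The class's median move, +0.1 kcal/mol, is small: what counts on a next step of this class computed alike is the allowance: the barrier at B3LYP-D3(BJ)/def2-SVP with the median added came within 0.6 kcal/mol of the barrier at ωB97M-V/def2-TZVP in eight of ten or more of these steps. This step's own sum, 7.9 kcal/mol, misses its barrier at ωB97M-V/def2-TZVP by 0.5 kcal/mol: within the allowance.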